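`FC(F)[C:1]#[N+:9][S-:8].CO[C@H](C)[CH:5]=[O:6]`

Look at the two partners as they are drawn. On the left, C1 carries a difluoromethyl group and is triply bonded to N9. N9 bears a formal positive charge, and S8, at the end of the chain, bears a formal negative charge. On the right, C5 is an aldehyde carbon doubly bonded to O6, and its neighbour is a stereocentre with a methoxy group and a methyl group. Here is the step: `FC(F)[C:1]#[N+:9][S-:8].CO[C@H](C)[CH:5]=[O:6]>>CO[C@H](C)[C@H:5]1[C:1](C(F)F)=[N:9][S:8][O:6]1`.

As drawn, from left to right, this step is a 1,3-dipolar cycloaddition of a nitrile sulfide to a carbonyl group. This way round is computed here as a rival to the other one; whether partners of these two kinds take it in an experiment is not said here.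

What changes across the arrow? C1-C5 forms, and S8-O6 forms. C1-N9 goes from a triple bond to a double bond as drawn, and C5-O6 drops to a single bond. The product holds a five-membered ring.

Now take the saddle point of this step. How high is it? And when you quote its height, which kind of energy do you mean? Each number you meet now belongs to that same saddle point.

For what follows, energies are given in electronic energy at ωB97M-V/def2-TZVP//B3LYP-D3(BJ)/def2-SVP in the gas phase, unless something else is named, and a barrier is counted from the separated molecules. On that footing the step has a barrier in electronic energy above the separated molecules at ωB97M-V/def2-TZVP//B3LYP-D3(BJ)/def2-SVP in the gas phase that comes to 10.2 kcal/mol.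

What happens when you take in the zero-point energy? The calculation arrives at a barrier in electronic energy with zero-point energy above the separated molecules at ωB97M-V/def2-TZVP//B3LYP-D3(BJ)/def2-SVP in the gas phase that comes to 11.8 kcal/mol. Going from electronic energy to electronic energy with zero-point energy at B3LYP-D3(BJ)/def2-SVP in the gas phase raises the barrier, counted from the separated molecules, by 1.6 kcal/mol.

Enthalpy is next, and here you meet a barrier in enthalpy above the separated molecules at ωB97M-V/def2-TZVP//B3LYP-D3(BJ)/def2-SVP in the gas phase that comes to 10.9 kcal/mol. Going from electronic energy to enthalpy at B3LYP-D3(BJ)/def2-SVP in the gas phase moves the barrier, counted from the separated molecules, by 0.7 kcal/mol, which counts as about the same.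

And free energy? The step now stands at a barrier in free energy (harmonic, 1 atm) above the separated molecules at ωB97M-V/def2-TZVP//B3LYP-D3(BJ)/def2-SVP in the gas phase that comes to 25.8 kcal/mol. Going from electronic energy to free energy (harmonic, 1 atm) at B3LYP-D3(BJ)/def2-SVP in the gas phase raises the barrier, counted from the separated molecules, by 15.6 kcal/mol.

You can also change how the soft vibrations are handled. The treatment of low modes after Grimme gives each vibration an entropy between that of a harmonic oscillator and that of a free rotor, the softer the vibration the closer to the rotor, while zero-point energy and enthalpy stay harmonic. With that treatment you find a barrier in free energy (low modes after Grimme, 1 atm) above the separated molecules at ωB97M-V/def2-TZVP//B3LYP-D3(BJ)/def2-SVP in the gas phase that comes to 26.0 kcal/mol.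

One choice remains, the standard state. The harmonic treatment then brings a barrier in free energy (harmonic, 1 M) above the separated molecules at ωB97M-V/def2-TZVP//B3LYP-D3(BJ)/def2-SVP in the gas phase that comes to 23.9 kcal/mol. The treatment after Grimme brings a barrier in free energy (low modes after Grimme, 1 M) above the separated molecules at ωB97M-V/def2-TZVP//B3LYP-D3(BJ)/def2-SVP in the gas phase that comes to 24.1 kcal/mol.

Where does the step lead?

The step shows a reaction energy of -27.7 kcal/mol in electronic energy between the minima at the two ends of the path at ωB97M-V/def2-TZVP//B3LYP-D3(BJ)/def2-SVP in the gas phase.

The same path has a reaction energy of -14.1 kcal/mol in electronic energy between the minima at the two ends of the path at B3LYP-D3(BJ)/def2-SVP in the gas phase.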